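How much does it cost to trade the bromine of the allyl bromide for the oxygen of the substrate? The step as drawn is `N(/c1nnc[nH]1)=C\c1[c:6](c(cc(c1)Br)Br)[O-:5].C=C[CH2:3][Br:7]>>c1c([c:6]([O:5][CH2:3]C=C)c(cc1Br)Br)/C=N/c1[nH]cnn1.[Br-:7]`. As drawn, the step is an SN2 attack on an alkyl halide by an aryloxide.

Read the left side. The substrate is a benzene ring with two bromines and an imine side arm, and the imine nitrogen carries a ring of five atoms, three of them nitrogen, one of those bearing a hydrogen. The formal negative charge sits on O5, which is bonded to C6. One ring neighbour of C6 carries a bromine and the other carries the imine carbon. In the allyl bromide, C3 is a methylene carbon bonded to Br7 and to the vinyl group. Two changes are written into the drawing: O5-C3 forms, and C3-Br7 breaks. On the right, O5 is an ether oxygen between C6 and C3, and Br7 stands alone as bromide with the negative charge.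

So the questions are these. How far apart are O5, C3 and Br7 in the transition state? How much bond is there in each link? Does charge pass from one molecule to the other? And what is the barrier?

Take the bond that must go. The reactant side has C3-Br7 measuring 1.98 Å at the path's start. Next to it, the two bonds in play show O5-C3 at 2.10 Å and C3-Br7 at 2.46 Å in the transition state. The ether has O5-C3 at 1.45 Å in the path's last minimum.

Lengths give the distance and leave the bonding open. In what follows, GFN2-xTB yielded both the charges and the Wiberg bond orders. How much of each link is present at the saddle point? The computation gives a bond order of 0.23 for O5-C3 in the transition state and a bond order of 0.51 for C3-Br7. O5-C6 is a single bond on both sides of the drawing. What does the computed structure make of it? The optimised structure shows a bond order of 1.39 for O5-C6.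

Charge comes next: the drawing puts the negative charge on the substrate on the left and on bromide on the right. Does any pass between the partners? The substrate has given up charge at the transition state, and the allyl bromide has taken up charge at the transition state.

That leaves the cost. The origin of the energies and structures is the neural network potential OrbMol v2. Now the energy: gas-phase free energy (Grimme's treatment of low modes, 1 atm and 298 K) is meant, counted from the partners' complex, save where noted. The swap at C3 has a barrier that comes to 15.9 kcal/mol. The path was followed from one initial conformer. The potential was trained to match ωB97M-V in def2-TZVPD.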